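`C/[N+:9]([CH2-:2])=[CH:4]\C.C[C:7]#[C:5]c1ccco1>>C[N:9]1[CH2:2][C:7](C)=[C:5](c2ccco2)[C@H:4]1C`

`C/[N+:9]([CH2-:2])=[CH:4]\C.C[C:7]#[C:5]c1ccoc1>>C[N:9]1[CH2:2][C:7](C)=[C:5](c2ccoc2)[C@H:4]1C`

One class holds both reactions shown: taken from left to right as drawn, either one is a 1,3-dipolar cycloaddition of an azomethine ylide to an alkyne.

Both the 2-furyl member and the 3-furyl member start from one and the same ylide: a nitrogen, N9, carrying a methyl group, the methylene end C2 and the carbon C4, which bears a methyl group of its own. On the left-hand side N9 has the positive formal charge, C2 has the negative one, and C4-N9 is a double bond. The second molecule on that side is an alkyne: C7 bears a methyl group, C5 bears a furyl group, and C5-C7 is a triple bond. On the right-hand side of each reaction stands one neutral molecule with a five-membered ring of N9, C2, C7, C5 and C4. The changes between the two sides are the same in both members. C4-C5 and C2-C7 are the two new bonds, C4-N9 drops to a single bond, C5-C7 is now a double bond, and the two formal charges are gone. The one changed group is the furyl group. It sits directly on C5, an atom whose bonds change, on each side of both reactions. In the 2-furyl member C5 is attached to the ring carbon next to the furan oxygen; in the 3-furyl member one ring carbon lies between the attached ring carbon and that oxygen.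

The reaction energies compared are electronic ones, for the gas phase; reactants and products keep the structures optimised at B3LYP-D3(BJ)/def2-SVP, at whichever level their energy is computed; which member has the lower, that is the more negative, reaction energy is said only for differences above 1.0 kcal/mol; one definition serves both members: right-hand side less left-hand side, taken between the separate, relaxed molecules of the two sides. The reaction energies at M06-2X/def2-TZVP are -86.0 kcal/mol (the 2-furyl member) and -84.5 kcal/mol (the 3-furyl member), so that the 2-furyl member lies 1.5 kcal/mol lower. Taken at ωB97M-V/def2-TZVP, the reaction energy is -91.6 kcal/mol in the 2-furyl member's case and -90.4 kcal/mol in the 3-furyl member's; the two differ by 1.2 kcal/mol, with the 2-furyl member the lower. On paper, the 3-furyl member's reaction forwards and the 2-furyl member's backwards add up to an exchange, whose energy is the 3-furyl member's reaction energy less the 2-furyl member's. On going from M06-2X/def2-TZVP to ωB97M-V/def2-TZVP the reaction energy of the 2-furyl member shifts by -5.6 kcal/mol, the one of the 3-furyl member by -5.9 kcal/mol; that takes the difference from +1.5 kcal/mol to +1.2 kcal/mol: a change of 0.3 kcal/mol. The count for this class covers 876 pairs built from 582 reactions: the median sizes are 5.6 kcal/mol for the shift of a reaction energy and 0.4 kcal/mol for the change of a difference; in eight pairs out of ten the change stays at 0.9 kcal/mol or less; ranking is possible at M06-2X/def2-TZVP for 762 pairs: at ωB97M-V/def2-TZVP the ranking comes out the same in 750, opposite in none, too close to call in 12; this pair is one of the pairs counted for the class. On a further pair from this class, the difference at M06-2X/def2-TZVP serves as the estimate at ωB97M-V/def2-TZVP, to within 0.9 kcal/mol eight times out of ten; the ranking is kept in 750 of 762 ranked pairs; a difference changes by 0.4 kcal/mol in the median, a reaction energy on its own shifts by 5.6 kcal/mol: at least twice as much; whether either level is right in itself, these counts do not say. For this pair the rule is off by 0.3 kcal/mol, a miss within the 0.9 kcal/mol that covers eight pairs in ten; at M06-2X/def2-TZVP as at ωB97M-V/def2-TZVP, the lower reaction energy belongs to the 2-furyl member.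

How often such an estimate holds was counted on some computed cases of the class; for further cases it may hold less often.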